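`O=[C:9]=[CH:7]Cl.CO[CH:2]=[C:4]=O`

Two new bonds have to be made, C7-C4 and C9-C2, and no bond has to be broken outright. C7-C9 drops to a single bond, and C2-C4 drops to a single bond. As drawn, from left to right, this step is a [2+2] cycloaddition of two ketenes to a cyclobutane-1,3-dione. The partners are drawn as `O=[C:9]=[CH:7]Cl`, with chlorine on C7, and `CO[CH:2]=[C:4]=O`, with the methoxy group on C2. The drawn product, `CO[C@H:2]1[C:4](=O)[C@H:7](Cl)[C:9]1=O`, is a four-membered ring running C2, C9, C7, C4, with a carbonyl group on each of C9 and C4. In each new bond a carbonyl carbon of one molecule meets the substituted carbon of the other: C4 meets C7, and C9 meets C2.

How high does the saddle point between these two molecules stand, what does the whole step release or cost, and how much do these numbers differ from one level to the next? The saddle point and the minima on both sides were optimised at B3LYP-D3(BJ)/def2-SVP in the gas phase. The two other levels discussed here are single points on those structures. Nothing in this case ranks the three levels; it concerns this one saddle point. Unless something else is named, an energy here is an electronic energy at B3LYP-D3(BJ)/def2-SVP in the gas phase, and a barrier is counted from the separated molecules.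

For the step as drawn, the calculation has a 5.4 kcal/mol barrier in electronic energy above the separated molecules at B3LYP-D3(BJ)/def2-SVP in the gas phase. Between the two sides of the reaction stands a reaction energy of -36.1 kcal/mol in electronic energy between the separate, relaxed molecules of the two sides at B3LYP-D3(BJ)/def2-SVP in the gas phase.

The names of the other levels suggest an order. One of them shares its basis set with the level of the geometry and has another functional. What does that single point give for the step? The same structures carry a 3.2 kcal/mol barrier in electronic energy above the separated molecules at PBE0-D3(BJ)/def2-SVP//B3LYP-D3(BJ)/def2-SVP in the gas phase. For the two sides of the reaction, this single point gives a reaction energy of -43.7 kcal/mol in electronic energy between the separate, relaxed molecules of the two sides at PBE0-D3(BJ)/def2-SVP//B3LYP-D3(BJ)/def2-SVP in the gas phase. Going from B3LYP-D3(BJ)/def2-SVP to PBE0-D3(BJ)/def2-SVP//B3LYP-D3(BJ)/def2-SVP, in electronic energy in the gas phase, lowers the barrier, counted from the separated molecules, by 2.2 kcal/mol.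

The remaining level differs from the level of the geometry in functional and in basis set alike. What do the same structures give here? The saddle point carries a 10.0 kcal/mol barrier in electronic energy above the separated molecules at M06-2X/6-311+G(d,p)//B3LYP-D3(BJ)/def2-SVP in the gas phase. The two sides of the reaction come to a reaction energy of -35.8 kcal/mol in electronic energy between the separate, relaxed molecules of the two sides at M06-2X/6-311+G(d,p)//B3LYP-D3(BJ)/def2-SVP in the gas phase. Going from B3LYP-D3(BJ)/def2-SVP to M06-2X/6-311+G(d,p)//B3LYP-D3(BJ)/def2-SVP, in electronic energy in the gas phase, raises the barrier, counted from the separated molecules, by 4.6 kcal/mol.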